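Let us put the step on the board and read it: `CC(=O)O[C:8]([CH:7]=[CH2:4])=[CH2:2].Clc1ccccc1[CH:6]=[O:9]>>CC(=O)O[C:8]1=[CH:7][CH2:4][C@H:6](c2ccccc2Cl)[O:9][CH2:2]1`. In the left molecule, C8 carries an acetoxy group, the methylene end C2 and the vinyl carbon C7, and C7 is joined to the methylene end C4. In the other molecule, C6 is an aldehyde carbon, double-bonded to O9 and bearing a benzene ring with a chlorine ortho to it. Two bonds form, C4-C6 and C2-O9. C7-C8 rises to a double bond, and C4-C7, C8-C2 and C6-O9 each drop to a single bond. The product therefore has a six-membered ring with O9 in it.

As drawn, from left to right, this step is a hetero-Diels-Alder reaction of a diene with a heterodienophile.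

What height should we look for? The forecaster reasoned that the strong and poorly polarizable pi bond of the aldehyde would make it a reluctant partner. It reasoned that the conjugation of the aldehyde with the ring would be lost at the transition state. The forecaster thought that the ester group would send its electron donation mainly to C2. It argued that C2 bonding to O9 would gain little from that donation. The forecaster concluded that these features would push the barrier upward.

The reaction energy got its own argument. The forecaster reasoned that swapping two pi bonds for two sigma bonds would release energy. It argued that the new carbon-oxygen sigma bond and the lost aryl conjugation should make the step less exothermic than an all-carbon case.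

Now we need a convention: here the level is ωB97M-V/def2-TZVP//B3LYP-D3(BJ)/def2-SVP in the gas phase, energies are told in electronic energy and a barrier is measured from the separated molecules, save where something else is named. The path computed for this step runs through the exo saddle point, though the endo one is lower in energy. The calculation puts the saddle point at a barrier that comes to 25.4 kcal/mol in electronic energy above the separated molecules at ωB97M-V/def2-TZVP//B3LYP-D3(BJ)/def2-SVP in the gas phase. The blind forecast of 31.0 kcal/mol for the barrier in electronic energy above the separated molecules at ωB97M-V/def2-TZVP//B3LYP-D3(BJ)/def2-SVP in the gas phase proved 5.6 kcal/mol too high.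

We take the kinds of energy one at a time. Next on the board comes a barrier that comes to 26.9 kcal/mol in electronic energy with zero-point energy above the separated molecules at ωB97M-V/def2-TZVP//B3LYP-D3(BJ)/def2-SVP in the gas phase. For enthalpy we write a barrier that comes to 26.1 kcal/mol in enthalpy above the separated molecules at ωB97M-V/def2-TZVP//B3LYP-D3(BJ)/def2-SVP in the gas phase.

The next quantity is the one that enters the rate constant of a step: the thermodynamic cost of the climb at a given temperature.

The harmonic treatment gives a barrier that comes to 40.9 kcal/mol in free energy (harmonic, 1 atm) above the separated molecules at ωB97M-V/def2-TZVP//B3LYP-D3(BJ)/def2-SVP in the gas phase. Treating the low modes after Grimme gives a barrier that comes to 41.8 kcal/mol in free energy (low modes after Grimme, 1 atm) above the separated molecules at ωB97M-V/def2-TZVP//B3LYP-D3(BJ)/def2-SVP in the gas phase. Changing the standard state in the harmonic treatment gives a barrier that comes to 39.0 kcal/mol in free energy (harmonic, 1 M) above the separated molecules at ωB97M-V/def2-TZVP//B3LYP-D3(BJ)/def2-SVP in the gas phase. With both choices made, we arrive at a barrier that comes to 39.9 kcal/mol in free energy (low modes after Grimme, 1 M) above the separated molecules at ωB97M-V/def2-TZVP//B3LYP-D3(BJ)/def2-SVP in the gas phase.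

Where does the step lead? The molecules end at a reaction energy of -27.6 kcal/mol in electronic energy between the separate, relaxed molecules of the two sides at ωB97M-V/def2-TZVP//B3LYP-D3(BJ)/def2-SVP in the gas phase. The blind forecast of -14.0 kcal/mol for the reaction energy in electronic energy between the separate, relaxed molecules of the two sides at ωB97M-V/def2-TZVP//B3LYP-D3(BJ)/def2-SVP in the gas phase proved 13.6 kcal/mol too high. The path closes with a reaction energy of -21.2 kcal/mol in electronic energy between the minima at the two ends of the path at ωB97M-V/def2-TZVP//B3LYP-D3(BJ)/def2-SVP in the gas phase. Our final entry is a reaction energy of -16.5 kcal/mol in electronic energy between the minima at the two ends of the path at B3LYP-D3(BJ)/def2-SVP in the gas phase.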